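The bonds to be made and broken can be read straight off the drawing, `CC[CH:6](CC)[C:9](=O)[N:5]=[N+:2]=[N-:1]>>CC[CH:6](CC)[N:5]=[C:9]=O.[N:2]#[N:1]`: C6-N5 forms, C6-C9 breaks and N5-N2 breaks. As drawn, from left to right, this step is a Curtius rearrangement.

The starting material is one molecule, `CC[CH:6](CC)[C:9](=O)[N:5]=[N+:2]=[N-:1]`, an acyl azide. Its carbonyl carbon, C9, holds an oxygen, the alkyl carbon C6 and the azide chain through N5. In that chain N5 is the atom bonded to C9, N2 is the middle atom with the formal plus charge, and N1 is the end atom with the formal minus charge. C6 is a branched carbon: it carries one hydrogen and two ethyl groups, and its fourth bond goes to C9. So the two ethyl groups stand directly on C6 on the alkyl side, one atom away from the carbonyl carbon, and they are the only substituents beyond that hydrogen. The drawn molecule holds no ring.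

On the right stand two molecules. In the isocyanate `CC[CH:6](CC)[N:5]=[C:9]=O`, C6 is bonded to N5, and N5 is bonded to C9, which still holds its oxygen. The other product, `[N:2]#[N:1]`, is molecular nitrogen, made of N2 and N1.

Now walk through the atoms as a chemist does when balancing a scheme. C6 parts from C9 and bonds to N5, and it carries its hydrogen and both ethyl groups with it, unchanged. The whole alkyl group has changed places, from carbon to nitrogen. N5 parts from N2, so the end of the azide chain leaves as a separate molecule. C9-N5 rises to a double bond, as the isocyanate is drawn. N2-N1 is drawn double in the azide and triple in the nitrogen molecule. The formal charges of the azide chain are gone on the right, where both products are drawn neutral. Every atom on the left turns up on the right, and nothing comes in from outside.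

That makes two bonds that break and one that forms, with C9-N5 and N2-N1 changing in order alone. What remains to ask is how far C6-N5, C6-C9 and N5-N2 have got at the saddle point, and where that places this step among others of its class.

At B3LYP-D3(BJ)/def2-SVP in the gas phase: electronic energies, counted from the minimum at the reactant end of the path; a bond's progress is the share made of its change in Wiberg bond order between the path's two ends. 33.4 kcal/mol up to the saddle point, -47.5 kcal/mol from end to end of the path. The saddle point has C6-N5 at 2.21 Å (bond order 0.15), C6-C9 at 1.60 Å (bond order 0.76) and N5-N2 at 1.79 Å (bond order 0.49). On the mean the three forming and breaking bonds have come 34% of their way at the saddle point; the 165 steps of its class computed alike show a median of 35%, eight of ten between 33% and 36%: this step lies at the lower edge of that span. Halved at the median of their reaction energies, -47.7 kcal/mol, these steps show a median of 35% at the saddle points of the more downhill half and of 35% in the other half: in this class the two halves do not part clearly; this step is of the less downhill half. Beside two other classes computed alike, from the most downhill on, each with its median reaction energy and the median of how far the bonds have come at its saddle points: this step's own class, 165 steps: -47.7 kcal/mol, 35%; 657 steps of the kind a 1,3-dipolar cycloaddition of a diazo compound to an alkene: -23.3 kcal/mol, 34%; 143 steps of the kind a [2+2] cycloreversion of a beta-lactone to a ketene and a carbonyl compound: +25.4 kcal/mol, 62%. With the geometries unchanged, a better level, ωB97M-V/def2-TZVP, gives this step a barrier of 25.6 kcal/mol and a reaction energy of -55.0 kcal/mol. At ωB97M-V/def2-TZVP the median reaction energy for this step's class would be about -56 kcal/mol in place of -47.7 kcal/mol. At ωB97M-V/def2-TZVP the median reaction energy for the 1,3-dipolar cycloaddition of a diazo compound to an alkene would be about -31 kcal/mol in place of -23.3 kcal/mol.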